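Which bonds have to be made and broken in the step `C[Si](C)(C)C[C@H:1]1[CH:4]=[C:5](C)[O:8]1>>C[Si](C)(C)C/[CH:1]=[CH:4]/[C:5](C)=[O:8]`, and what stands on each side of it?

The step drawn here, read from left to right, is a four-electron ring opening of a 2H-oxete.

The ring bond O8-C1 has to break, and it is the one bond lost outright; what has to be made are two double bonds, each between atoms already joined. C4-C1 rises to a double bond, O8-C5 rises to a double bond, and C5-C4 drops to a single bond.

The reactant, `C[C:5]1=[CH:4][C@H:1](C[Si](C)(C)C)[O:8]1`, is a four-membered ring of three carbons and one oxygen, with one carbon-carbon double bond inside the ring. O8 is the ring member that links C1 and C5, and the drawn double bond of the reactant is C5-C4. The product, `CC(=O)/C=C/C[Si](C)(C)C`, is an open chain, an unsaturated methyl ketone.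

The trimethylsilylmethyl group stands on C1, with the silicon atom one carbon removed from that reacting centre. C1 is the stereocentre of the reactant as drawn, and in the product it is an alkene carbon. A methyl group stands on C5, which is the carbonyl carbon of the product, with O8 as its oxygen. The new double bond C4-C1 is drawn E, with the silicon-bearing methylene and C5 trans across it.

In this class one molecule becomes another; each reaction energy is the difference between the reactant and the product, each at its lowest located minimum: what the product side has, less what the reactant side has; the level is B3LYP-D3(BJ)/def2-SVP in the gas phase, for geometries and harmonic frequencies too. The electronic reaction energy of this step, -28.7 kcal/mol, becomes -29.3 kcal/mol with zero-point energy: the correction amounts to -0.6 kcal/mol. Zero-point energy is what vibrations hold even at absolute zero; as many molecules leave as entered, and what changes is how stiff the vibrations are. Class aside, over 14,077 computed steps in which one molecule becomes another, none larger than 26 non-hydrogen atoms, the corrections centre on a median of 0.0 kcal/mol, with four in five between -0.9 kcal/mol and +1.8 kcal/mol; for any such step of a class not counted here the electronic reaction energy stands as the estimate; margin 1.8 kcal/mol. Narrowed to this class (319 counted steps) the median correction is -0.5 kcal/mol and four in five fall between -0.9 kcal/mol and -0.2 kcal/mol; the step told here stands inside that range. On a further step of the class the estimate of the reaction energy with zero-point energy is its electronic reaction energy less 0.5 kcal/mol, give or take 0.4 kcal/mol, that range's farthest reach from its median; what the margin covers is the correction's spread, not the error of a reaction energy. Here the rule by the count of molecules leaves -28.7 kcal/mol as it stands, and the calculation gives -29.3 kcal/mol: a gap of 0.6 kcal/mol, inside that rule's margin of 1.8 kcal/mol. The class's rule, worked likewise: -28.7 kcal/mol less 0.5 kcal/mol gives -29.2 kcal/mol, 0.1 kcal/mol from the computed -29.3 kcal/mol, inside the class's margin of 0.4 kcal/mol; here the class's rule comes nearer.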